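The forecaster could see the structures, the bonds that change, the level, the medium and what was asked, and it could see no number of the calculation. Start where it started, with the step as drawn: `C[BH-:3](C)[O+:4]=[C:8](C)Cc1ccco1>>C[B:3](C)[O:4][C@@H:8](C)Cc1ccco1`. As drawn, from left to right, this step is a hydride shift from boron to carbon in the Lewis adduct of a borane and a carbonyl compound.

Read the left side with care. B3 carries two methyl groups and H3, and it is bonded to O4. B3 bears a formal negative charge and O4 a formal positive one. O4 is drawn doubly bonded to C8, and C8 carries a methyl group and a methylene group with a furan ring on it. On the right side the former H3 is bonded to C8, and boron and oxygen are both formally neutral. H3-C8 forms and B3-H3 breaks. C8-O4 drops to a single bond.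

The forecaster reasoned that boron on O4 would pull the carbon-oxygen double bond toward a cationic C8. It expected H3 to travel to C8 through a four-membered cyclic arrangement of B3, O4, C8 and H3. The forecaster thought that the two methyl groups on boron would loosen B3-H3. It argued that collapse to a neutral product should make the step strongly downhill. The forecaster judged that the main cost would be bending the hydride over to C8 within that four-centre arrangement. It concluded that an already activated complex and a strongly downhill step should give an early transition state. The forecaster pictured B3-H3 only moderately stretched there and H3-C8 still long. From these costs it guessed one barrier and one length for each of the two bonds.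

Now the computed path. The optimised saddle point has a single imaginary frequency of 357i cm-1, and the path runs in one stage. H3-C8 makes up 98% of the stretching of the two forming and breaking bonds in the imaginary mode, and B3-H3 makes up 2% of the stretching of the two forming and breaking bonds in the imaginary mode. Next, the distances.

On the boron side the optimised structures show B3-H3 measuring 1.23 Å at the reactant end of the path and B3-H3 measuring 1.26 Å at the transition state. The forecast of 1.35 Å for B3-H3 came out 0.09 Å too long, which counts as a hit. On the carbon side the calculation shows H3-C8 measuring 1.10 Å at the product end of the path and H3-C8 measuring 1.94 Å at the transition state. The forecast of 1.50 Å for H3-C8 came out 0.44 Å too short.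

How high is the saddle point, and how far down does the step go? Unless something else is named, an energy here is an electronic energy at ωB97M-V/def2-TZVP on geometries from B3LYP-D3(BJ)/def2-SVP in the gas phase, and a barrier is counted from the reactant at its lowest located minimum. Over the whole step the calculation comes to a -44.4 kcal/mol reaction energy in electronic energy between the separate, relaxed molecules of the two sides at ωB97M-V/def2-TZVP//B3LYP-D3(BJ)/def2-SVP in the gas phase. Going from the gas phase to a conductor-like polarizable continuum model of acetonitrile at B3LYP-D3(BJ)/def2-SVP, in electronic energy, raises the barrier, counted from the reactant at its lowest located minimum, by 1.7 kcal/mol. Going from the gas phase to the SMD (solvation model based on density) continuum model of acetonitrile at B3LYP-D3(BJ)/def2-SVP, in electronic energy, raises the barrier, counted from the reactant at its lowest located minimum, by 2.2 kcal/mol. Going from the gas phase to a conductor-like polarizable continuum model of toluene at B3LYP-D3(BJ)/def2-SVP, in electronic energy, moves the barrier, counted from the reactant at its lowest located minimum, by 0.9 kcal/mol, which counts as about the same. Now the comparison across methods. With the saddle point and the minima on both sides kept as optimised at B3LYP-D3(BJ)/def2-SVP, the barrier in electronic energy above the reactant at its lowest located minimum in the gas phase comes to 12.3 kcal/mol at B3LYP-D3(BJ)/def2-SVP, 11.2 kcal/mol at M06-2X/6-31G(d), 11.7 kcal/mol at ωB97X-D/def2-SVP, 11.2 kcal/mol at ωB97X-D/def2-TZVP and 10.3 kcal/mol at ωB97M-V/def2-TZVP. The blind forecast of 10.0 kcal/mol for the barrier in electronic energy above the reactant at its lowest located minimum at ωB97M-V/def2-TZVP//B3LYP-D3(BJ)/def2-SVP in the gas phase came out 0.3 kcal/mol too low, which counts as a hit.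

That leaves the look of the saddle point. The bond orders are of Wiberg's kind, in the IAO basis and the charges are IAO charges, at B3LYP-D3(BJ)/def2-SVP. The two bonds that form and break stand at an H3-C8 bond order of 0.09 at the transition state and a B3-H3 bond order of 0.80. Around O4 the computed values are a C8-O4 bond order of 1.45 and a B3-O4 bond order of 0.47. H3-C8 has covered 10% of the way to its product bond order, and B3-H3 has covered 15% of the way to its product bond order. On average the two forming and breaking bonds stand at 12% of their change in bond order, with a synchronicity of 0.78 at the transition state. As for where that places the saddle point on the path, the blind forecast that the transition state would be early holds: the saddle point is early.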